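`CCC[Se:1]CCC.C[C:4](=[O:9])[O:5][OH:3]`

Two propyl groups sit on the selenium atom Se1 of the selenide `CCC[Se:1]CCC`, each bound through its methylene end. In the peracid `C[C:4](=[O:9])[O:5][OH:3]` a methyl group sits on the carbonyl carbon C4, which also carries the doubly bound O9 and the singly bound O5; O5 is joined to O3, and O3 bears H3, the one hydrogen on oxygen in the molecule. The reaction as drawn is `CCC[Se:1]CCC.C[C:4](=[O:9])[O:5][OH:3]>>CCC[Se:1](CCC)=[O:3].C[C:4]([OH:9])=[O:5]`. The step drawn here, read from left to right, is an oxidation of a selenide to the selenoxide by a peracid. On the product side stands the selenoxide `CCC[Se:1](CCC)=[O:3]`, in which Se1 carries O3 as a doubly bound oxygen beside its two propyl groups. No formal charge is drawn on Se1 or O3 on either side. The second product, `C[C:4]([OH:9])=[O:5]`, is acetic acid, with the methyl group still on C4: it has the former H3 on O9, and O5 is its doubly bound oxygen. Between the two sides, Se1-O3 forms and H3-O9 forms, while O3-H3 breaks and O3-O5 breaks. O3 passes from O5 to Se1, and H3 passes from O3 to O9. At C4, O5-C4 rises to a double bond and C4-O9 drops to a single bond. Reaction energies are differences between the separate, relaxed molecules of the two sides; the geometries come from B3LYP-D3(BJ)/def2-SVP and stay the same at both levels; electronic energies in the gas phase are used throughout. For this step the calculation gives a reaction energy of -24.6 kcal/mol at B3LYP/def2-SVP and of -25.7 kcal/mol at B3LYP-D3(BJ)/def2-SVP: a shift of -1.1 kcal/mol. In this class, with 36 steps counted, the shift has its median at -1.0 kcal/mol; -1.5 kcal/mol to -0.8 kcal/mol holds eight of ten; this step, one of those counted, lies inside that span. For a further step of this class, the class's rule gives that step's reaction energy at B3LYP-D3(BJ)/def2-SVP as the one at B3LYP/def2-SVP less 1.0 kcal/mol, allowing 0.5 kcal/mol, as far as that span reaches from the median; such a margin covers the move from one level to the other and says nothing of the error left at the second. Worked on this step, -24.6 kcal/mol less 1.0 kcal/mol makes -25.6 kcal/mol; the value computed at B3LYP-D3(BJ)/def2-SVP is -25.7 kcal/mol, 0.1 kcal/mol away, inside the margin.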